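The bonds at stake are best read from the drawn step, with labels on the reacting atoms: `CC[C@H:5]1[C:2](=O)[C:7](OC)=[C:8]1OC>>CC/[CH:5]=[C:8](/OC)[C:7](OC)=[C:2]=O`. On the left stands a ring of four carbons, joined in the order C2, C5, C8, C7 and back to C2. C2 carries the carbonyl oxygen, C5 carries an ethyl group, and C7 and C8 carry a methoxy group each. One bond has to break, C2-C5, and no new bond between two atoms forms. The rest is a change of order among bonds already there: C2-C7 rises to a double bond, C8-C5 rises to a double bond, and C7-C8 drops to a single bond. On the right the ring is open. C5 is doubly bonded to C8, C8 is singly bonded to C7, and C7 is doubly bonded to C2, which keeps its oxygen.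

The step drawn here, read from left to right, is an electrocyclic ring opening of a cyclobutenone to a vinylketene.

The saddle point and the minima on both sides of it were optimised at B3LYP-D3(BJ)/def2-SVP, and every other level used for this step is a single point on those geometries. Two questions stay open for this one saddle point. How high does it stand above the reactant end of the path, and how far does that number differ from level to level? A third question concerns the two ends of the path: what energy separates them at each level? Unless something else is named, an energy here is an electronic energy at B3LYP-D3(BJ)/def2-SVP in the gas phase, and a barrier is counted from the minimum at the reactant end of the path.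

Three other levels stand beside the geometry's own. To begin with, the basis set changes and the density functional stays.

In electronic energy in the gas phase, the change from B3LYP-D3(BJ)/def2-SVP to B3LYP-D3(BJ)/def2-TZVP//B3LYP-D3(BJ)/def2-SVP lowers the barrier, counted from the minimum at the reactant end of the path, by 2.2 kcal/mol.

Now the density functional changes, on that same basis set.

In electronic energy in the gas phase, the change from B3LYP-D3(BJ)/def2-SVP to ωB97M-V/def2-TZVP//B3LYP-D3(BJ)/def2-SVP raises the barrier, counted from the minimum at the reactant end of the path, by 3.3 kcal/mol.

One further density functional remains, again on that basis set.

In electronic energy in the gas phase, the change from B3LYP-D3(BJ)/def2-SVP to ωB97X-D/def2-TZVP//B3LYP-D3(BJ)/def2-SVP raises the barrier, counted from the minimum at the reactant end of the path, by 4.4 kcal/mol.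

With these shifts stated, what are the barriers themselves? In the same order of levels, on the geometries optimised at B3LYP-D3(BJ)/def2-SVP, the saddle point's and those of the minima on both sides, the barrier in electronic energy above the minimum at the reactant end of the path in the gas phase comes to 30.2 kcal/mol at B3LYP-D3(BJ)/def2-SVP, 28.0 kcal/mol at B3LYP-D3(BJ)/def2-TZVP, 33.6 kcal/mol at ωB97M-V/def2-TZVP and 34.7 kcal/mol at ωB97X-D/def2-TZVP.

Now the two ends of the path, taken in that order once more. The calculation gives a 19.5 kcal/mol reaction energy in electronic energy between the minima at the two ends of the path at B3LYP-D3(BJ)/def2-SVP in the gas phase. Beside it stands a 16.6 kcal/mol reaction energy in electronic energy between the minima at the two ends of the path at B3LYP-D3(BJ)/def2-TZVP//B3LYP-D3(BJ)/def2-SVP in the gas phase. Next comes a 20.5 kcal/mol reaction energy in electronic energy between the minima at the two ends of the path at ωB97M-V/def2-TZVP//B3LYP-D3(BJ)/def2-SVP in the gas phase. The final entry for this step is a 22.2 kcal/mol reaction energy in electronic energy between the minima at the two ends of the path at ωB97X-D/def2-TZVP//B3LYP-D3(BJ)/def2-SVP in the gas phase.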